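Which bonds have to be made and broken in `C[N:5]([CH:7]=[O:3])[C:1](=O)O>>C/[N:5]=[CH:7]/[O:3][C:1](=O)O`, how far apart do the barriers of this step lie in two kinds of calculation, and what is to be allowed for on a next step of its class?

What changes in this step is this: a carbon-oxygen bond forms, a carbon-nitrogen bond breaks, a carbon-nitrogen single bond becomes a double bond and a carbon-oxygen double bond becomes a single bond; the class of this step holds steps that start from one molecule, taken from two public data sets and computed anew, that share one pattern of such changes with it. The class takes in which changing bonds share an atom and leaves out all else in a structure; in size the members go up to 10 non-hydrogen atoms.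

The bond to make is C1-O3 and the bond to break is N5-C1. The reactant `C[N:5]([CH:7]=[O:3])[C:1](=O)O` is a neutral open-chain molecule built round the nitrogen N5, which carries three carbon substituents and no hydrogen: a methyl group, the formyl carbon C7 and the carboxyl carbon C1. C7 bears one hydrogen and a double bond to O3. C1 bears a carbonyl oxygen and a hydroxyl group. As drawn, O3 stands three bonds from C1, along the chain through C7 and N5. At the saddle point C1, N5, C7 and O3 form a ring of four atoms. N5-C7 rises to a double bond and C7-O3 drops to a single bond. In the product `C/[N:5]=[CH:7]/[O:3][C:1](=O)O`, N5 bears the methyl group and its double bond to C7, O3 bridges C7 and C1, and C1 bears three oxygen atoms.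

Barriers from the minimum at the reactant end of the path, in electronic energy, in the gas phase, on geometries optimised at B3LYP-D3(BJ)/def2-SVP. This step's barrier reads 44.2 kcal/mol at B3LYP/def2-SVP and 45.1 kcal/mol at B3LYP-D3(BJ)/def2-SVP, a move by +0.9 kcal/mol. Of its class 122 steps are computed alike: for them that move has a median of +0.3 kcal/mol, and eight of ten lie between -0.5 kcal/mol and +1.0 kcal/mol: this step lies inside that span. A small median move, +0.3 kcal/mol: the allowance is what to mind; take the barrier at B3LYP/def2-SVP of a next step computed alike and add the median of its class; the barrier at B3LYP-D3(BJ)/def2-SVP should lie within 0.8 kcal/mol of that: it held in eight of ten or more of these steps. This step's own barriers, 44.2 kcal/mol at B3LYP/def2-SVP and 45.1 kcal/mol at B3LYP-D3(BJ)/def2-SVP, differ by 0.9 kcal/mol; adding the median gives 44.5 kcal/mol and leaves 0.6 kcal/mol: within the allowance. This step is one of the 122 steps counted.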